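Look at what sits around the four-membered ring of `O=[C:3]1[CH:1]=[C:4](c2ccccc2)[C@H:5]1c1ccncc1`. C3 is the carbonyl carbon. C4 carries a phenyl group. C5 carries one hydrogen and a pyridine ring, attached through the ring carbon opposite its nitrogen. C1, between C3 and C4, bears a single hydrogen. Here is the whole step as drawn: `O=[C:3]1[CH:1]=[C:4](c2ccccc2)[C@H:5]1c1ccncc1>>O=[C:3]=[CH:1]/[C:4](c1ccccc1)=[CH:5]\c1ccncc1`. The step drawn here, read from left to right, is an electrocyclic ring opening of a cyclobutenone to a vinylketene.

How is the ring built at the start? Four carbons run in the order C3, C1, C4, C5 and close back to C3. C1 and C4 share the double bond of the ring, while C3-C1, C4-C5 and C3-C5 are drawn as single bonds. C5 is the stereocentre of the molecule.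

Which bond goes? C3-C5 breaks: this is the bond between the carbonyl carbon and the carbon that carries the pyridine ring. That one break opens the ring and leaves an open chain of the same four carbons, with C3 and C5 as its ends.

How many bonds form? None, as drawn; the other three changes are changes of order. C3-C1 rises to a double bond. C4-C5 rises to a double bond. C1-C4 drops to a single bond.

What does each atom bear now? C3 has two double bonds, one to its oxygen and one to C1. C1 keeps its hydrogen, and C4 keeps its phenyl group. C5 keeps its hydrogen and its pyridine ring, and it is no longer a stereocentre.

Counted from the minimum at the reactant end of the path: electronic energies, gas phase, geometries from B3LYP-D3(BJ)/def2-SVP throughout. This step's barrier is 23.7 kcal/mol at B3LYP-D3(BJ)/def2-SVP and 22.3 kcal/mol at B3LYP-D3(BJ)/def2-TZVP: it moves by -1.4 kcal/mol. Eight of ten of the 95 steps of its class computed alike show a move between -1.9 kcal/mol and -1.1 kcal/mol, with a median of -1.4 kcal/mol: this step lies inside that span. In eight of ten or more of these steps the class's median, added to the barrier at B3LYP-D3(BJ)/def2-SVP, gave the barrier at B3LYP-D3(BJ)/def2-TZVP to within 0.5 kcal/mol: on a next step of the class computed alike allow for that much. For this step the sum is 22.3 kcal/mol and the barrier at B3LYP-D3(BJ)/def2-TZVP 22.3 kcal/mol: 0.0 kcal/mol apart, within the allowance; taken as it is, the barrier at B3LYP-D3(BJ)/def2-SVP misses that at B3LYP-D3(BJ)/def2-TZVP by 1.4 kcal/mol; this step is one of the 95 steps counted.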